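In the reactant of `[H]/[N:2]=[C:6](\C)[CH:5](C)[CH:8](C)[NH:3]N>>C/[CH:8]=[N:3]\N.C/[C:6]([NH2:2])=[CH:5]/C`, methyl groups sit on C6, C5 and C8, one hydrogen sits on each of C5 and C8, and an amino group sits on N3. The steps of one class all share one pattern of changing bonds between the same elements; in this step a hydrogen-nitrogen bond forms, a carbon-carbon bond breaks, a hydrogen-nitrogen bond breaks, a carbon-carbon single bond becomes a double bond, a carbon-nitrogen single bond becomes a double bond and a carbon-nitrogen double bond becomes a single bond; the members are steps that start from one molecule, taken from a public data set and computed anew. The class takes in which changing bonds share an atom and leaves out all else in a structure; in size the members go up to 10 non-hydrogen atoms. At one end of the open chain, N2 bears a single hydrogen and is doubly bonded to C6, an imine unit. At the other end, N3 stands on C8 and bears H3 beside its amino group, a hydrazine unit. C6 is bonded to C5, and the two units are linked through the C5-C8 bond. H3 moves from N3 to N2: H3-N3 breaks and N2-H3 forms. In the same step C5-C8 breaks and the chain parts into two molecules, while C8-N3 rises to a double bond, C6-C5 rises to a double bond and C6-N2 drops to a single bond. At the saddle point the reacting atoms N2, C6, C5, C8, N3 and H3 form a ring of six atoms. One product is the hydrazone `C/[CH:8]=[N:3]\N`, with its new double bond between C8 and N3; the other is the enamine `C/[CH:5]=[C:6](/C)[NH2:2]`, with its new double bond between C6 and C5 and N2 now an amino nitrogen bearing the former H3. Electronic energies in the gas phase, barriers from the minimum at the reactant end of the path; both levels on geometries from B3LYP-D3(BJ)/def2-SVP. This step's barrier reads 40.7 kcal/mol at M06-2X/def2-TZVP and 42.5 kcal/mol at ωB97M-V/def2-TZVP, a move by +1.8 kcal/mol. The class's own record, 46 steps computed alike: a median move of +1.7 kcal/mol, eight of ten from +1.1 kcal/mol to +2.3 kcal/mol: this step lies inside that span. For a next step of this class computed alike, add the class's median to its barrier at M06-2X/def2-TZVP and allow 0.6 kcal/mol either way for the barrier at ωB97M-V/def2-TZVP: in the class itself that held for eight of ten or more of the steps. With nothing added this step's barriers at M06-2X/def2-TZVP and at ωB97M-V/def2-TZVP lie 1.8 kcal/mol apart; with the median added the sum reads 42.4 kcal/mol and misses by 0.1 kcal/mol: within the allowance. This step belongs to the 46 steps counted.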